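`[CH2:2]=[O+:5][O-:3].C[Si](C)(C)O[CH:6]=[CH2:9]>>C[Si](C)(C)O[CH:6]1[CH2:2][O:5][O:3][CH2:9]1`

`[CH2:2]=[O+:5][O-:3].CC(C)(C)[CH:6]=[CH2:9]>>CC(C)(C)[CH:6]1[CH2:2][O:5][O:3][CH2:9]1`

The pair shown is made of two reactions of a single class: from left to right as drawn, a 1,3-dipolar cycloaddition of a carbonyl oxide to an alkene each time.

Both reactions start from the same carbonyl oxide: a chain of three atoms, with C2 double-bonded to O5, O5 single-bonded to O3, the positive charge on O5 and the negative charge on O3. The other molecule on the left-hand side is an alkene with the double bond C6-C9, where C9 is a methylene end and C6 carries one hydrogen and the group. On the right-hand side of each reaction stands one neutral molecule, a five-membered ring with two neighbouring oxygens. Two bonds form in both reactions: C2-C6 and O3-C9. C2-O5 drops to a single bond, and C6-C9 drops to a single bond. The two formal charges are gone. The one group that changes is the substituent on C6. In the trimethylsiloxy member it is joined to C6 through its oxygen, which in turn carries the silicon; in the tert-butyl member it is joined through its central carbon. On the left-hand side the group sits on C6 as an alkene carbon whose bonds change; on the right-hand side it sits on that same atom, now a ring carbon bonded to C2 and C9.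

Lower means more negative or less positive, and a lower member is named only where the two differ by more than 1.0 kcal/mol; the four numbers rest on the structures optimised in the gas phase; neither the kind of energy nor the level changes: each number is an electronic reaction energy at B3LYP-D3(BJ)/def2-SVP; right-hand side less left-hand side, taken between the separate, relaxed molecules of the two sides: that is either member's reaction energy.

The reaction energies in the gas phase are -64.9 kcal/mol (the trimethylsiloxy member) and -66.7 kcal/mol (the tert-butyl member); the difference comes to 1.8 kcal/mol, and the lower value belongs to the tert-butyl member.

In a conductor-like polarizable continuum model of toluene the trimethylsiloxy member shows a reaction energy of -62.4 kcal/mol, the tert-butyl member one of -64.8 kcal/mol; the two differ by 2.4 kcal/mol, with the tert-butyl member the lower.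

On paper, the tert-butyl member's reaction forwards and the trimethylsiloxy member's backwards add up to an exchange, whose energy is the tert-butyl member's reaction energy less the trimethylsiloxy member's.

The trimethylsiloxy member's reaction energy shifts by +2.5 kcal/mol between the gas phase and the conductor-like model of toluene; the tert-butyl member's shifts by +1.9 kcal/mol: the difference goes from -1.8 kcal/mol to -2.4 kcal/mol, a change of 0.6 kcal/mol.

Within the class (196 counted pairs from 175 reactions), by size, reaction energies shift by 2.3 kcal/mol in the median and differences change by 0.3 kcal/mol; eight in ten differences change by no more than 0.6 kcal/mol; a lower member is named in the gas phase in 136 pairs; in the conductor-like model of toluene that member stays lower in 130, gives way in none, and the call is too close in 6; that count includes this pair.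

Given a further pair from this class, take the difference in the conductor-like model of toluene to be its value in the gas phase: within 0.6 kcal/mol of that value eight times out of ten; the ranking is kept in 130 of 136 ranked pairs; the 0.3 kcal/mol of a difference compares with 2.3 kcal/mol for a reaction energy on its own: at least double; whether the continuum model is right in itself, these counts do not say.

In this pair the difference changes by 0.6 kcal/mol, within the rule's 0.6 kcal/mol; and the tert-butyl member keeps the lower reaction energy from the gas phase to the conductor-like model of toluene.

How often such an estimate holds was counted on some computed cases of the class; for further cases it may hold less often.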